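The bonds to be made and broken stand in the labelled reaction `C[CH:2]=[CH2:9].N[CH:3](O)[CH3:4]>>N[C:3](O)=[CH2:4].C[CH2:2][CH3:9]`: C2-H3 and C9-H4 form, H3-C3 and H4-C4 break. Steps of two public data sets, computed anew, with the same pattern of forming, breaking and order-changing bonds between the same elements make up its class.

What are the two starting molecules? `[CH2:9]=[CH:2]C` is propene. Its C2 carries a methyl group and one hydrogen, its C9 is the methylene end, and C2-C9 is drawn as the double bond. `[CH3:4][CH:3](N)O` is a saturated molecule with two carbons. Its C3 bears an amino group, a hydroxyl group, the hydrogen H3 and the carbon C4. Its C4 is a methyl carbon, and H4 is one of the three hydrogens on it.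

Where does each hydrogen go? H3 passes from C3 to C2, and H4 passes from C4 to C9. The two hydrogens leave neighbouring carbons of one molecule and arrive on neighbouring carbons of the other.

What happens between the carbons? C3-C4 rises to a double bond, and C2-C9 drops to a single bond, in the same step.

What else sits at the reacting atoms? The amino and hydroxyl groups stand on C3, and the methyl group of propene stands on C2. C4 and C9 carry hydrogens alone. The bonds to these groups stay as drawn.

What shape do the reacting atoms take at the saddle point? There they form a ring of six atoms: C2, H3, C3, C4, H4 and C9.

What is new in the products? `[CH2:4]=[C:3](N)O` has a new carbon-carbon double bond, with the amino and hydroxyl groups on one end and two hydrogens on the other. `CCC` is propane, whose two former alkene carbons now bear H3 and H4.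

Barriers from the separated molecules, in electronic energy, in the gas phase, on geometries optimised at B3LYP-D3(BJ)/def2-SVP.

From B3LYP/def2-SVP to B3LYP-D3(BJ)/def2-SVP this step's barrier goes from 49.6 kcal/mol to 44.1 kcal/mol: by -5.5 kcal/mol. In its class, 71 steps computed alike, the same change comes to -5.7 kcal/mol in the median and to between -6.9 kcal/mol and -4.7 kcal/mol in eight of ten: this step lies inside that span. In eight of ten or more of these steps the class's median, added to the barrier at B3LYP/def2-SVP, gave the barrier at B3LYP-D3(BJ)/def2-SVP to within 1.2 kcal/mol: on a next step of the class computed alike allow for that much. On this step itself 49.6 kcal/mol with the median added gives 43.9 kcal/mol, 0.2 kcal/mol from the 44.1 kcal/mol at B3LYP-D3(BJ)/def2-SVP: within that allowance; without the median added the miss is 5.5 kcal/mol; this step is one of the 71 steps counted.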